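Two bonds have to be made in `[CH:5]#[N+:2][CH2-:1].COC(=O)[C:9]#[C:4]C(F)(F)F>>COC(=O)[C:9]1=[C:4](C(F)(F)F)[CH2:1][N:2]=[CH:5]1`: C5-C9 and C1-C4. No bond has to be broken outright. Every atom of both partners reappears in the product. The first partner is a chain of three heavy atoms. C5 carries one hydrogen and is drawn with a triple bond to N2, which bears a formal positive charge; N2 is joined by a single bond to C1, a methylene end that bears a formal negative charge. The second partner offers two carbons, C9 and C4, joined by a triple bond. C9 carries the methyl ester group and C4 the trifluoromethyl group.

The chain has two ends and the triple bond has two carbons, so two pairings can be written. The reaction as drawn takes one of them: C1 bonds to C4, the carbon with the trifluoromethyl group, and C5 bonds to C9, the carbon with the ester group. Walking round the product gives a five-membered ring: C1, N2, C5, C9, C4, and back to C1. Three of the five come from the chain and two from the triple bond. C9-C4 is drawn as a double bond in the product, and its carbons keep the ester and trifluoromethyl groups. The triple bond of the chain is likewise drawn as a double bond in the ring. C1 now stands between N2 and C4 as a ring methylene. The formal charges of the chain are gone in the product as drawn. Both new bonds arise in the same step, with one saddle point between the partners and the ring. How high is that saddle point?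

Each number in a solvent rests on single points at the gas-phase geometries, in electronic energy at B3LYP-D3(BJ)/def2-SVP, and is set against the gas phase; the barrier is counted from the complex of the two partners; up to 0.5 kcal/mol counts as about the same. The calculation assigns the step a barrier of 3.2 kcal/mol in the gas phase. Acetonitrile lowers the barrier by 1.3 kcal/mol in the conductor-like model and lowers it by 1.3 kcal/mol in SMD. Toluene lowers the barrier by 0.7 kcal/mol in the conductor-like model and lowers it by 0.5 kcal/mol in SMD: the second counts as about the same as in the gas phase. In the conductor-like model the barrier comes out 0.6 kcal/mol lower in acetonitrile than in toluene. Charges are IAO charges. The labelled atoms are C1, the methylene carbon, N2, the nitrogen, C5, the carbon bearing one hydrogen, and C4 and C9, the carbons bearing the trifluoromethyl and ester groups; at them C5-C9 and C1-C4 form and C9-C4 goes from a triple to a double bond. At the transition state the labelled atoms bear about as much charge, signs aside, as at the reactant end of the path. Take 100 steps computed alike whose labelled atoms bear about as much charge, signs aside, at the transition state: acetonitrile in the conductor-like model lowers the barrier in 51 of them, leaves it about the same in 33 and raises it in 16; this step is among the 51 with the lower barrier; in SMD acetonitrile lowers this step's barrier.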